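`O=[S:1]1(=O)[CH2:3][CH:9]=[C:6](c2ncco2)[C@@H:8]1c1ccccc1>>O=[S:1]=O.c1ccc(/[CH:8]=[C:6](/c2ncco2)[CH:9]=[CH2:3])cc1`

`O=[S:1]1(=O)[CH2:3][CH:9]=[C:6](F)[C@H:8]1c1ccccc1>>O=[S:1]=O.F/[C:6]([CH:9]=[CH2:3])=[CH:8]/c1ccccc1`

As drawn, from left to right, either reaction is a cheletropic loss of sulfur dioxide from a 3-sulfolene to a diene.

The single change between the two structures is the group on C6: the oxazol-2-yl member carries an oxazole ring there, joined through the ring carbon that stands between its oxygen and its nitrogen, and the fluoro member carries one fluorine atom. Each reactant is a five-membered ring of one sulfur and four carbons, with two oxygens on the sulfur. Going round the ring from S1, the atoms are C3, a methylene carbon; C9, which bears one hydrogen; C6, joined to C9 by the ring double bond; and C8, which bears a phenyl group and one hydrogen and is bonded to S1. In both reactions C3-S1 and C8-S1 break, and S1 leaves with its two oxygens. In the same step C9-C6 drops to a single bond, C3-C9 rises to a double bond and C6-C8 rises to a double bond. The changed group stands on C6, which has no bond to S1. C6 is the direct neighbour of C8, one of the two carbons bonded to S1, and it is an end of both C9-C6 and C6-C8. The products are sulfur dioxide and an open-chain diene with a methylene end at C3, the phenyl group on C8 and the changed group on C6.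

The energies in both media rest on the geometries optimised in the gas phase; the kind of energy and the level stay the same throughout: electronic energy, at B3LYP-D3(BJ)/def2-SVP; either member's barrier starts from the reactant at its lowest located minimum; gaps of 1.0 kcal/mol or less are left uncalled.

In the gas phase one finds a barrier of 19.1 kcal/mol for the oxazol-2-yl member and of 18.8 kcal/mol for the fluoro member: 0.3 kcal/mol apart, and so too close to call.

In a conductor-like polarizable continuum model of toluene, the oxazol-2-yl member has a barrier of 20.7 kcal/mol and the fluoro member one of 19.6 kcal/mol: the fluoro member has the lower one, by 1.1 kcal/mol.

With the change of medium the oxazol-2-yl member's barrier moves by +1.6 kcal/mol and the fluoro member's by +0.8 kcal/mol; the fluoro member's barrier less the oxazol-2-yl member's makes a gap of -0.3 kcal/mol before the change and of -1.1 kcal/mol after, a move of 0.8 kcal/mol.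

Over 397 counted pairs, made of 293 reactions of this class, a barrier's move has a median size of 0.6 kcal/mol, a gap's move one of 0.4 kcal/mol, and eight of ten gaps move by no more than 0.8 kcal/mol; 225 of the pairs have a gap that is called in the gas phase: in the conductor-like model of toluene the order is kept in 197 of these, turned round in none and too close to call in 28; this pair is one of those counted.

Where a further pair of the class comes in, the gap in the conductor-like model of toluene is usually found within 0.8 kcal/mol of the gap in the gas phase; a single barrier moves further, though by less than twice as much: 0.6 kcal/mol in the median against 0.4 kcal/mol; how true the continuum model is lies outside these numbers.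

This pair's own move of the gap, 0.8 kcal/mol, lies within the 0.8 kcal/mol of eight in ten; and an order that cannot be called in the gas phase is called in the conductor-like model of toluene: the lower barrier is the fluoro member's.

How often such an estimate holds was counted on some computed cases of the class; for further cases it may hold less often.

Outside that comparison, on the same geometries, the more reliable ωB97M-V/def2-TZVP gives gas-phase barriers of 34.0 kcal/mol for the oxazol-2-yl member and 33.6 kcal/mol for the fluoro member.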